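In `C[C-:1](C)[NH+:6]=[C:2](N)N` the carbon C1 carries two methyl groups and a formal negative charge. Its neighbour N6 bears one hydrogen and a formal positive charge, and it is drawn with a double bond to C2. C2 in turn holds two amino groups. The second molecule is methane, `[CH4:7]`, in which H7 is bonded to the carbon C7. The product `C[C:1](C)([NH:6][CH:2](N)N)[CH3:7]` has a tert-butyl group on N6 and a hydrogen on the carbon between the three nitrogen atoms. Reading from one side to the other, C7-H7 breaks, C1-C7 forms and C2-H7 forms, all in the same step, so the methyl group and the hydrogen of methane end up on the two carbon atoms that flank N6. In the product both formal charges are gone.

How high is the barrier for such an addition across C1, N6 and C2? And by how much does the answer depend on the level at which the energy is evaluated? The saddle point and the minima on both sides were optimised once, and the other levels are single points on these structures. For the energies, the level is B3LYP-D3(BJ)/def2-SVP in the gas phase and the energies are given in electronic energy, unless something else is named; a barrier is counted from the separated molecules. The geometry's own level yields a barrier in electronic energy above the separated molecules at B3LYP-D3(BJ)/def2-SVP in the gas phase that comes to 26.7 kcal/mol. What does the same basis set give when the level lacks the dispersion term? The single points lead to a barrier in electronic energy above the separated molecules at B3LYP/def2-SVP//B3LYP-D3(BJ)/def2-SVP in the gas phase that comes to 32.3 kcal/mol. Set against the geometry's own level, going from B3LYP-D3(BJ)/def2-SVP to B3LYP/def2-SVP//B3LYP-D3(BJ)/def2-SVP, in electronic energy in the gas phase, raises the barrier, counted from the separated molecules, by 5.6 kcal/mol. The remaining level differs in functional and in basis set, and here the calculation finds a barrier in electronic energy above the separated molecules at M06-2X/def2-TZVP//B3LYP-D3(BJ)/def2-SVP in the gas phase that comes to 27.9 kcal/mol. For this last comparison, going from B3LYP-D3(BJ)/def2-SVP to M06-2X/def2-TZVP//B3LYP-D3(BJ)/def2-SVP, in electronic energy in the gas phase, raises the barrier, counted from the separated molecules, by 1.2 kcal/mol.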